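`C[C@@H:4]1[CH2:2][C:7](CC#N)=[N:3]1>>C/[CH:4]=[N:3]/[C:7](CC#N)=[CH2:2]`

`C[C@H:4]1[CH2:2][C:7](C2CCC2)=[N:3]1>>C/[CH:4]=[N:3]/[C:7](C1CCC1)=[CH2:2]`

The two reactions shown share their class: either one, taken from left to right as drawn, is a four-electron ring opening of a 1-azetine.

Both reactions share one core: the left-hand side of the cyanomethyl member and of the cyclobutyl member is a four-membered ring with one nitrogen atom and one methyl group on a ring carbon. The ring runs through C2, C7, N3 and C4, and the methyl group stands on C4. The right-hand side of each is an open chain running from C2 through C7 and N3 to C4. C2-C4 breaks, C2-C7 rises to a double bond, N3-C4 rises to a double bond, and C7-N3 drops to a single bond. The one group that is changed stands on C7: a cyanomethyl group in the cyanomethyl member, a cyclobutyl group in the cyclobutyl member. C7 is a ring atom on the left-hand side and a chain atom on the right-hand side, and on each side the group sits directly on this atom whose bonds change.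

Reactants and products keep the structures optimised at B3LYP-D3(BJ)/def2-SVP, where their harmonic frequencies are computed as well; both reaction energies are defined alike: the difference between the reactant and the product, each at its lowest located minimum, with the left-hand side subtracted; two reaction energies within 1.0 kcal/mol of each other are too close to call; otherwise the more negative one is named as the lower; the four reaction energies are computed at B3LYP-D3(BJ)/def2-SVP for the gas phase; the conditions behind a free energy are an ideal gas at 1 atm for each molecule, and 298.15 K.

For the reaction energy in electronic energy the calculation returns -7.5 kcal/mol for the cyanomethyl member and -6.5 kcal/mol for the cyclobutyl member: too close to call, the difference being 1.0 kcal/mol.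

In free energy, -9.0 kcal/mol is computed as the reaction energy of the cyanomethyl member, -7.9 kcal/mol as that of the cyclobutyl member: the cyanomethyl member is lower in reaction energy by 1.1 kcal/mol.

Run the cyclobutyl member's reaction forwards and the cyanomethyl member's backwards, on paper: the energy of that exchange is the cyclobutyl member's reaction energy less the cyanomethyl member's.

The shifts from electronic energy to free energy are -1.5 kcal/mol (the cyanomethyl member) and -1.4 kcal/mol (the cyclobutyl member); that takes the difference from +1.0 kcal/mol to +1.1 kcal/mol: a change of 0.1 kcal/mol.

From 264 reactions of this class 313 pairs were formed and counted: by size, reaction energies shift by 1.5 kcal/mol in the median and differences change by 0.4 kcal/mol; eight in ten differences change by no more than 1.0 kcal/mol; 232 pairs can be ranked in electronic energy, and in free energy the ranking is unchanged in 198, reversed in none and lost, as too close, in 34; this pair was itself counted.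

On a further pair from this class, no correction is applied: the difference in electronic energy is taken over in free energy, and eight times out of ten that misses by 1.0 kcal/mol or less; the lower member stays the lower in 198 of 232 pairs that can be ranked; for a single reaction energy the median shift is 1.5 kcal/mol, two times the difference's 0.4 kcal/mol or more; what is measured is the change of the kind of energy, not the error of the harmonic treatment.

This pair: a change of 0.1 kcal/mol in the difference, within the 1.0 kcal/mol that covers eight pairs in ten; no ranking can be given in electronic energy; in free energy the cyanomethyl member is the lower.

How often such an estimate holds was counted on some computed cases of the class; for further cases it may hold less often.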